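`CC(C)O[C:2](=[O:1])[CH:6]=[C:10]=[O:9].C[C:8]#[CH:3]>>CC(C)O[c:2]1[o:1][c:8](C)[cH:3][c:10](=[O:9])[cH:6]1`

`CC(C)O[C:2](=[O:1])[CH:6]=[C:10]=[O:9].FC(F)(F)[C:8]#[CH:3]>>CC(C)O[c:2]1[o:1][c:8](C(F)(F)F)[cH:3][c:10](=[O:9])[cH:6]1`

Read from left to right, both reactions drawn here are of one class: each is a [4+2] cycloaddition of an alpha-oxoketene with an alkyne to a 4H-pyran-4-one.

The methyl member and the trifluoromethyl member differ at one place, the group on C8 of the alkyne: a methyl group in the methyl member, a trifluoromethyl group in the trifluoromethyl member. The rest of the two drawings is identical. The shared partner is a ketene, with C6 doubly bonded to C10 and C10 doubly bonded to O9. C6 also carries a hydrogen and the ester carbon C2, whose carbonyl oxygen is O1 and whose other oxygen bears an isopropyl group. The second partner is a terminal alkyne: C3 carries a hydrogen, and C8 carries the group that varies.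

In both members two bonds form, O1-C8 and C10-C3, and no bond breaks as drawn. O1-C2 drops to a single bond, C6-C10 drops to a single bond, C2-C6 rises to a double bond, and C8-C3 drops from a triple to a double bond. The varied group sits directly on C8, an atom that gains a bond. Each product has a six-membered ring made of O1, C2, C6, C10, C3 and C8. In that ring C10 holds O9 as a ketone oxygen, C2 holds the isopropoxy group, and C8 holds the methyl or trifluoromethyl group.

The geometries come from B3LYP-D3(BJ)/def2-SVP for both levels; the two barriers have one kind of zero: the separated molecules; electronic energy and the gas phase hold for every barrier here; gaps of 1.0 kcal/mol or less are left uncalled. The methyl member's barrier stands at 14.8 kcal/mol and the trifluoromethyl member's at 16.7 kcal/mol at B3LYP-D3(BJ)/def2-SVP; the gap is 1.9 kcal/mol, and the lower barrier is the methyl member's. At ωB97M-V/def2-TZVP the barrier is 22.6 kcal/mol for the methyl member and 25.0 kcal/mol for the trifluoromethyl member, a gap of 2.4 kcal/mol with the methyl member as the lower. Going from B3LYP-D3(BJ)/def2-SVP to ωB97M-V/def2-TZVP, the barrier of the methyl member moves by +7.8 kcal/mol, that of the trifluoromethyl member by +8.3 kcal/mol; the gap between the two, counted as the trifluoromethyl member's barrier less the methyl member's, changes from +1.9 kcal/mol to +2.4 kcal/mol, by 0.5 kcal/mol. Over 299 counted pairs, made of 216 reactions of this class, the median size of a barrier's move is 7.6 kcal/mol, that of a gap's move 0.5 kcal/mol; 0.9 kcal/mol or less holds for eight of ten gaps; 196 of the pairs have a gap that is called at B3LYP-D3(BJ)/def2-SVP: at ωB97M-V/def2-TZVP the order is kept in 168 of these, turned round in none and too close to call in 28; this pair is among those counted. Where a further pair of the class comes in, the gap at ωB97M-V/def2-TZVP is estimated as the gap at B3LYP-D3(BJ)/def2-SVP, plus or minus 0.9 kcal/mol in eight cases of ten; the barriers themselves move at least twice as far: 7.6 kcal/mol in the median against 0.5 kcal/mol; these numbers leave aside how near either level comes to the truth. With 0.5 kcal/mol, the move of this pair's gap lies within the 0.9 kcal/mol that eight of ten keep; the order of the two holds, with the methyl member the lower at B3LYP-D3(BJ)/def2-SVP as at ωB97M-V/def2-TZVP.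

How often such an estimate holds was counted on some computed cases of the class; for further cases it may hold less often.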